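`C[C:2]#[CH:6].C[S:5][OH:3]>>C[C:2](=[CH2:6])[S@:5](C)=[O:3]`

`Fc1c(F)c(F)c([C:2]#[CH:6])c(F)c1F.C[S:5][OH:3]>>C[S@:5]([C:2](c1c(F)c(F)c(F)c(F)c1F)=[CH2:6])=[O:3]`

Each of the two reactions drawn here, read from left to right, is a syn addition of a sulfenic acid to an alkyne over five centres, giving the vinyl sulfoxide.

The single change between the two structures is the group on C2: a methyl group in the methyl member, a pentafluorophenyl group in the pentafluorophenyl member. C2 is one of the reacting atoms, and the group is bonded directly to it. The alkyne of the methyl member is propyne. That of the pentafluorophenyl member is ethynylpentafluorobenzene, whose six-membered ring is joined to C2 through one ring carbon and carries fluorine on each of the other five. In both alkynes C2 is triply bonded to the terminal carbon C6, which bears one hydrogen. The partner is the same in both members: methanesulfenic acid, in which S5 carries a methyl group and O3, and O3 carries H3. In both reactions C2-S5 forms, C6-H3 forms and O3-H3 breaks, so H3 passes from oxygen to the terminal carbon. C6-C2 drops to a double bond. The sulfur-oxygen bond, drawn single in the acid, is drawn double in the sulfoxide. Each product is a vinyl sulfoxide: C2 bears S5 and the varied group, and C6 is a methylene end with two hydrogens.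

At 1.0 kcal/mol or less a gap counts as too close to call; the two barriers have the same kind of zero: the separated molecules; the barriers are given at B3LYP-D3(BJ)/def2-SVP, in the gas phase, all of them; both kinds of energy are computed on one set of geometries, optimised at B3LYP-D3(BJ)/def2-SVP, with the harmonic frequencies from there; zero-point-corrected means that the zero-point energy of the harmonic vibrations is added to the electronic energy.

In electronic energy the calculation gives 8.0 kcal/mol for the methyl member and 5.7 kcal/mol for the pentafluorophenyl member; the gap is 2.3 kcal/mol, and the lower barrier is the pentafluorophenyl member's.

In the zero-point-corrected energy the barrier is 6.6 kcal/mol for the methyl member and 3.8 kcal/mol for the pentafluorophenyl member: the pentafluorophenyl member has the lower barrier, by 2.8 kcal/mol.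

The methyl member's barrier moves by -1.4 kcal/mol from electronic energy to the zero-point-corrected energy, the pentafluorophenyl member's by -1.9 kcal/mol; taken as the pentafluorophenyl member's barrier less the methyl member's, the gap is -2.3 kcal/mol in electronic energy and -2.8 kcal/mol in the zero-point-corrected energy, a move of 0.5 kcal/mol.

Across 208 counted pairs of 166 reactions in this class, the same change of the kind of energy moves a barrier by 1.3 kcal/mol in the median and a pair's gap by 0.2 kcal/mol, sizes without sign; eight of ten gaps move by 0.4 kcal/mol or less; among the 96 pairs with a called gap in electronic energy the order is the same in the zero-point-corrected energy for 91, the other way round for none and too close to call for 5; this pair is one of those counted.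

If a further pair of this class is in question, the gap in electronic energy carries over to the zero-point-corrected energy as it is, within 0.4 kcal/mol in eight cases of ten; against a gap's 0.2 kcal/mol, a barrier's own median move is 1.3 kcal/mol: twice as much or more; these numbers are on the change of the kind of energy alone, not on how true the harmonic treatment is.

With 0.5 kcal/mol, the move of this pair's gap lies beyond the allowance of 0.4 kcal/mol; the pentafluorophenyl member has the lower barrier in electronic energy and in the zero-point-corrected energy alike: the order holds.

How often such an estimate holds was counted on some computed cases of the class; for further cases it may hold less often.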